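`F/[CH:2]=[CH:1]/[CH:9]=[CH2:7].CC(=O)[C:8](C)=[CH2:6]`

How far does the barrier move when the group on C2 of the diene is swapped, and what else moves along with it?

Let us begin with the drawings, and take the fluoro member as the model. Its diene is `F/[CH:2]=[CH:1]/[CH:9]=[CH2:7]` and its dienophile is `CC(=O)[C:8](C)=[CH2:6]`. C2 is a reacting atom, and it carries the group that varies along with one hydrogen. From C2 the chain runs through C1 and C9 to the methylene carbon C7. On the dienophile, C6 is a bare methylene end, while C8 carries a methyl group and an acetyl group. Of the four atoms that take up a new bond, C2 and C8 bear groups, and C6 and C7 bear only hydrogen.

The bond changes are shared by all four members. Two bonds form: C2-C6 and C7-C8. C9-C1 rises to a double bond. C7-C9 drops to a single bond, C1-C2 drops to a single bond, and C8-C6 drops to a single bond. The six atoms C1, C2, C6, C8, C7 and C9 make up the ring at the transition state. In the product of the fluoro member, `CC(=O)[C@@:8]1(C)[CH2:7][CH:9]=[CH:1][C@H:2](F)[CH2:6]1`, the group on C2 stands on a ring carbon, and one ring carbon, C6, separates it from C8.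

The members differ in one place, the group on C2. That group sits directly on a reacting atom, the diene end that bonds to C6. Three members carry a single halogen atom there: fluorine in `C=C/C=C/F`, chlorine in `C=C/C=C/Cl` and bromine in `C=C/C=C/Br`. The fourth, `C=C/C=C/[N+](=O)[O-]`, carries a nitro group, bonded through a nitrogen drawn with a positive charge, and one of its oxygens is drawn with a negative charge. The dienophile is one and the same molecule in all four.

From these drawings alone, what should the barrier do? From the structures, a forecaster reasoned that the same dienophile throughout would leave the group on C2 to set the order. The forecaster reasoned that the barrier would fall as the diene became a better electron donor. The forecaster thought that each halogen would donate a lone pair into the diene and would withdraw inductively, and that the balance would shift along the three. The forecaster argued that bromine should give the highest-lying occupied orbital because it would be the most polarizable and the least inductively withdrawing of the three. Chlorine would come next, and fluorine would be held back by its strong inductive pull. The forecaster thought that the nitro group would drain the diene of electron density. The forecaster judged that pairing such a diene with an electron-poor dienophile would be a mismatch that should carry the largest barrier. The forecaster concluded that the barriers should rise in the order bromo, chloro, fluoro, nitro.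

Now to the energies. What follows is electronic energy at ωB97M-V/def2-TZVP on geometries from B3LYP-D3(BJ)/def2-SVP in the gas phase wherever nothing else is named, with each barrier counted from the separated molecules. On the four barriers, the blind forecast that the barriers would rise in the order the bromo member, the chloro member, the fluoro member and the nitro member stays open: the calculation does not settle it: in rising order of the barrier in electronic energy above the separated molecules at ωB97M-V/def2-TZVP//B3LYP-D3(BJ)/def2-SVP in the gas phase: the nitro member, 18.7 kcal/mol, and the fluoro member, 19.2 kcal/mol, and the bromo member, 19.4 kcal/mol, and the chloro member, 19.6 kcal/mol, about the same. Across the series that comes to a range of 0.9 kcal/mol between the lowest and the highest value of the barrier in electronic energy above the separated molecules at ωB97M-V/def2-TZVP//B3LYP-D3(BJ)/def2-SVP in the gas phase in the series.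

The geometry calculations carry energies of their own, and the four barriers there span a range of 0.9 kcal/mol between the lowest and the highest value of the barrier in electronic energy above the separated molecules at B3LYP-D3(BJ)/def2-SVP in the gas phase in the series. Within that span you find a barrier for the fluoro member of 12.3 kcal/mol in electronic energy above the separated molecules at B3LYP-D3(BJ)/def2-SVP in the gas phase. Beside it stands a barrier for the chloro member of 12.8 kcal/mol in electronic energy above the separated molecules at B3LYP-D3(BJ)/def2-SVP in the gas phase. Bromine on C2 comes with a barrier for the bromo member of 12.9 kcal/mol in electronic energy above the separated molecules at B3LYP-D3(BJ)/def2-SVP in the gas phase. The nitro group on C2 brings a barrier for the nitro member of 12.0 kcal/mol in electronic energy above the separated molecules at B3LYP-D3(BJ)/def2-SVP in the gas phase.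

Does the reaction energy go along with the barrier here? The calculation reports a reaction energy of -45.0 kcal/mol in electronic energy between the separate, relaxed molecules of the two sides at ωB97M-V/def2-TZVP//B3LYP-D3(BJ)/def2-SVP in the gas phase for the fluoro member. Chlorine in the place of fluorine brings a reaction energy of -45.5 kcal/mol in electronic energy between the separate, relaxed molecules of the two sides at ωB97M-V/def2-TZVP//B3LYP-D3(BJ)/def2-SVP in the gas phase for the chloro member. With bromine on C2 we reach a reaction energy of -46.5 kcal/mol in electronic energy between the separate, relaxed molecules of the two sides at ωB97M-V/def2-TZVP//B3LYP-D3(BJ)/def2-SVP in the gas phase for the bromo member. The nitro diene comes with a reaction energy of -45.7 kcal/mol in electronic energy between the separate, relaxed molecules of the two sides at ωB97M-V/def2-TZVP//B3LYP-D3(BJ)/def2-SVP in the gas phase for the nitro member.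

Next, how far have the new bonds come at the transition state? The bond orders are of Wiberg's kind, in the IAO basis, at B3LYP-D3(BJ)/def2-SVP. The transition state is early in all four members.

Take the fluoro diene. At the transition state of the fluoro member, C2-C6 is further along than C7-C8. In numbers, C7-C8 stands at 25% of its change in bond order at the transition state of the fluoro member, and C2-C6 stands at 43% of its change in bond order. On average the two forming bonds stand at 34% of their change in bond order.

Now the chloro diene. At the transition state of the chloro member, C7-C8 is less advanced than C2-C6. For that pair, C7-C8 stands at 27% of its change in bond order at the transition state of the chloro member, and C2-C6 stands at 42% of its change in bond order. On average the two forming bonds stand at 35% of their change in bond order.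

The bromo diene comes next. At the transition state of the bromo member, C2-C6 is further along than C7-C8. Here C7-C8 stands at 27% of its change in bond order at the transition state of the bromo member, and C2-C6 stands at 42% of its change in bond order. On average the two forming bonds stand at 34% of their change in bond order.

On the nitro diene, C7-C8 stands at 28% of its change in bond order at the transition state of the nitro member, and C2-C6 stands at 40% of its change in bond order. On average the two forming bonds stand at 34% of their change in bond order.

One quantity remains: how evenly do the bonds change across the ring? The fluoro diene has a synchronicity of 0.73 at the transition state of the fluoro member. Beside it stand a synchronicity of 0.78 at the transition state of the chloro member and a synchronicity of 0.78 at the transition state of the bromo member. The nitro group on C2 comes with a synchronicity of 0.82 at the transition state of the nitro member.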